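`Fc1cccc([C:3]2=[CH:8][CH:1]=[CH:5][C@H:7]2[SiH3:9])c1`

A: Si9-C7 has to break, and Si9 has to form a new bond to a ring carbon. Here is the reactant: `Fc1cccc([C:3]2=[CH:8][CH:1]=[CH:5][C@H:7]2[SiH3:9])c1`. Its ring has five carbons.

B: Which carbons can receive the silyl group?

A: The silyl group stands on C7, and the ring neighbours of C7 are C3 and C5. C3 also carries the fluorophenyl ring, and C5 carries a hydrogen. Each neighbour gives one path. The drawn reactant has its ring double bonds at C3-C8 and C1-C5.

B: Take the shift to C5. What has to change in the ring?

A: On path 1 the new bond is Si9-C5, in `Fc1cccc([C:3]2=[CH:8][CH:1]=[CH:5][C@H:7]2[SiH3:9])c1>>Fc1cccc([C:3]2=[CH:7][C@H:5]([SiH3:9])[CH:1]=[CH:8]2)c1`. C7-C3 rises to a double bond, and C1-C8 rises to a double bond. C5-C1 drops to a single bond, and C8-C3 drops to a single bond. C5 then holds silicon and its hydrogen.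

B: And the shift to C3?

A: On path 2 the new bond is Si9-C3, in `Fc1cccc([C:3]2=[CH:8][CH:1]=[CH:5][C@@H:7]2[SiH3:9])c1>>Fc1cccc([C@@:3]2([SiH3:9])[CH:8]=[CH:1][CH:5]=[CH:7]2)c1`. The reactant is drawn here as the mirror image of the one on path 1, but either enantiomer can take either path. C7-C5 rises to a double bond, and C8-C1 rises to a double bond. C3-C8 drops to a single bond, and C1-C5 drops to a single bond. C3 then holds silicon and the fluorophenyl ring, with no hydrogen on it. No bond of the fluorophenyl ring changes on either path, and the ring of five carbons stays closed on both.

B: Then the broken bond is common to both, and the paths part at the receiving carbon and at the double bonds that result. Three things are open. How far has silicon travelled at each saddle point? How high is each barrier? Does the receiving carbon carry a different charge on each path?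

A: Start with the distances, and a word on the charges to come: the charges are IAO charges and the bond orders are of Wiberg's kind, in the IAO basis, at B3LYP-D3(BJ)/def2-SVP. In the optimised structure, Si9-C5 at the transition state of path 1, 2.14 Å, and Si9-C7, 2.16 Å, are about the same.

B: And at the saddle point of the other path?

A: There the calculation has this: Si9-C3 at the transition state of path 2, 2.16 Å, and Si9-C7, 2.18 Å, are about the same. On the position along the path, the transition state is central in both paths.

B: What about the energies?

A: Barriers are counted from the reactant at its lowest located minimum; unless something else is named they are given in electronic energy, in the gas phase, at ωB97M-V/def2-TZVP//B3LYP-D3(BJ)/def2-SVP. For the two barriers, going from path 1 to path 2 raises the barrier in electronic energy above the reactant at its lowest located minimum at ωB97M-V/def2-TZVP//B3LYP-D3(BJ)/def2-SVP in the gas phase by 2.0 kcal/mol, from 12.5 kcal/mol to 14.5 kcal/mol.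

B: What is the verdict on the fork?

A: Path 1 is favoured over path 2, of the paths computed.

B: What sets the two saddle points apart?

A: Start with what they share: the two paths are about the same in the Si9-C7 distance, the charge on Si9 and the charge on C7, all at the transition state. The receiving carbon is where they part. Path 1 has -0.25 e on C5 at the transition state of path 1, and path 2 has -0.10 e on C3 at the transition state of path 2.

B: How do the two products compare with the reactant?

A: For the overall change, the reaction energy in electronic energy between the separate, relaxed molecules of the two sides at ωB97M-V/def2-TZVP//B3LYP-D3(BJ)/def2-SVP in the gas phase on path 2, 5.3 kcal/mol, is higher than that on path 1, 0.7 kcal/mol.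

B: Is there one more pair of barriers, from the geometry optimisation?

A: Yes: the barrier in electronic energy above the reactant at its lowest located minimum at B3LYP-D3(BJ)/def2-SVP in the gas phase on path 1, 14.6 kcal/mol, is lower than that on path 2, 17.1 kcal/mol.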